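In the reaction `Clc1ccc(/[CH:7]=[S+:1]/[O-:8])cc1.Br[C:2]#[CH:4]>>Clc1ccc([C@@H:7]2[S:1][O:8][CH:4]=[C:2]2Br)cc1`, a para-chlorophenyl ring and one hydrogen sit on C7, the carbon end of the three-atom chain C7, S1, O8. S1 stands in the middle of that chain, with a double bond to C7, a single bond to O8 and a formal positive charge. O8 is the terminal atom and bears the formal negative charge. The other reactant is bromoacetylene, a two-carbon unit with the triple bond C2-C4: bromine sits on C2 and hydrogen on C4. The chlorine stands para to C7 on the six-membered aryl ring, and no bond to it changes.

Which atoms end up joined? C7-C2 forms, so the carbon that bears the aryl ring is bonded to the carbon that bears bromine. O8-C4 forms in the same step, so the oxygen is bonded to the carbon that bears hydrogen. Both ends of the chain are thereby tied to the two carbons of the alkyne, and every atom of both reactants stays in the product. C7-S1 drops to a single bond. C2-C4, a triple bond as drawn in the reactant, is a double bond in the product. O8-S1 is drawn single on both sides.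

The product is a five-membered ring that reads C7, S1, O8, C4, C2 and back to C7. It carries no formal charges. S1 has two single bonds, to C7 and O8, and O8 has two single bonds, to S1 and C4. The ring double bond links C2, with its bromine, to C4, with its hydrogen. C7 now holds four different substituents, the aryl ring, hydrogen, S1 and C2, and is drawn as a stereocentre. At the saddle point the reacting atoms form a ring of five atoms.

How high is the saddle point of this ring closure?

Energies are electronic, at B3LYP-D3(BJ)/def2-SVP; the barrier is counted from the complex of the two partners; each number in a solvent rests on single points at the gas-phase geometries and is set against the gas phase; 0.5 kcal/mol or less counts as about the same. For this step the calculation finds a barrier of 16.5 kcal/mol in the gas phase. Acetonitrile raises the barrier by 0.6 kcal/mol in the conductor-like model and lowers it by 0.4 kcal/mol in SMD: the second counts as about the same as in the gas phase. Toluene raises the barrier by 0.3 kcal/mol in the conductor-like model and lowers it by 0.3 kcal/mol in SMD: both count as about the same as in the gas phase. Between the two solvents in the conductor-like model the barrier differs by 0.3 kcal/mol, which counts as about the same. Charges are IAO charges. The labelled atoms are C7, S1 and O8 of the chain and C2 and C4 of the alkyne; at them C7-C2 and O8-C4 form, C7-S1 drops to a single bond, C2-C4 drops to a double bond, and O8-S1 is single on both sides as drawn. At the transition state the labelled atoms bear 0.41 e less charge, signs aside, than at the reactant end of the path. Of every 100 steps computed alike whose labelled atoms bear over 0.10 e less charge, signs aside, at the transition state, acetonitrile in the conductor-like model lowers the barrier in 31, leaves it about the same in 35 and raises it in 34: this step is one of the 34 with the higher barrier; in SMD acetonitrile leaves this step's barrier about the same.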